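Two new bonds have to be made in `C[Si](C)(C)[N:1]=[N+:3]=[N-:8].Fc1cc(F)cc([C:2]#[CH:9])c1>>C[Si](C)(C)[n:1]1[n:3][n:8][cH:9][c:2]1-c1cc(F)cc(F)c1`: N1-C2 and N8-C9. None has to be broken outright; N1-N3, N3-N8 and C2-C9 stay in place as links between the same atoms. The azide `C[Si](C)(C)[N:1]=[N+:3]=[N-:8]` is a chain of three nitrogens: N1 carries the trimethylsilyl group and is doubly bonded to N3, which bears a formal positive charge, and N3 is doubly bonded to N8, which bears a formal negative charge. The alkyne `[CH:9]#[C:2]c1cc(F)cc(F)c1` has a triple bond between C2 and C9; C2 carries the difluorophenyl ring and C9 carries a hydrogen. Each new bond joins an end of the nitrogen chain to an end of the triple bond, while N3 takes no new bond. Joining N1 to C2 and N8 to C9 closes a ring, so the trimethylsilyl group and the difluorophenyl ring end up on neighbouring atoms. The product `C[Si](C)(C)[n:1]1[n:3][n:8][cH:9][c:2]1-c1cc(F)cc(F)c1` carries a five-membered ring of three nitrogens and two carbons. In the product, N1 is bonded to silicon, N3 and C2; C2 is bonded to N1, C9 and the difluorophenyl ring; C9 is bonded to N8, C2 and its hydrogen. The formal charges on N3 and N8 are gone there, and every ring atom is drawn neutral. As drawn, from left to right, this step is a 1,3-dipolar cycloaddition of an azide to an alkyne.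

The setting, unless another is named: electronic energy, B3LYP-D3(BJ)/def2-SVP, the gas phase, with a barrier measured from the complex of the two partners. By bond order is meant the Wiberg bond order in the IAO basis. The pairs to watch along the path are N1 with C2 and N8 with C9. At 2% of the stretch of the path in which the bonds change, the electronic energy at B3LYP-D3(BJ)/def2-SVP in the gas phase is 14.2 kcal/mol above the complex of the two partners, with N1-C2 at 2.47 Å (bond order 0.07), N8-C9 at 2.43 Å (0.08). How high is the transition state? It stands at a barrier of 22.9 kcal/mol at B3LYP-D3(BJ)/def2-SVP in the gas phase, in electronic energy, above the complex of the two partners. Beside it stands a barrier of 26.2 kcal/mol at ωB97M-V/def2-TZVP//B3LYP-D3(BJ)/def2-SVP in the gas phase, in electronic energy, above the complex of the two partners. Where on the path does the transition state lie? 33% of the stretch of the path in which the bonds change lies before the transition state. Judged by how far the bond changes have come at the transition state, 25% on average (under 40% early, over 60% late), the transition state is early; the per cent of the stretch says where it lies on the way, which is another measure. The path has a single stage. Now N1-C2 and N8-C9 once more. At 50% of the stretch of the path in which the bonds change, the electronic energy at B3LYP-D3(BJ)/def2-SVP in the gas phase is 17.5 kcal/mol above the complex of the two partners, with N1-C2 at 2.05 Å (bond order 0.49), N8-C9 at 1.86 Å (0.65). Then the path goes on beyond the point at 50% of that stretch: the energy there is still 74.7 kcal/mol above the minimum at the product end of the path. The calculation assigns the step a -57.2 kcal/mol reaction energy at B3LYP-D3(BJ)/def2-SVP in the gas phase, in electronic energy, between the minima at the two ends of the path.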